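The forecaster could see the drawn structures, the list of bonds that change, the level of theory and the medium. It could see no energy, no optimised geometry and no bond order. The reactant `CC(C)[C:5]([S:4][CH2:8][CH:3]=[CH2:9])=[CH2:2]` is a sulfide in which S4 joins two unsaturated carbon fragments. On one side S4 is bonded to C5, which carries an isopropyl group and a double bond to the methylene end C2. On the other side S4 is bonded to the methylene carbon C8, which is followed by C3 and the terminal methylene C9. In the product `CC(C)[C:5](=[S:4])[CH2:2][CH2:9][CH:3]=[CH2:8]` the sulfur atom is bonded to C5 alone. Between the two drawings C2-C9 forms and S4-C8 breaks. C5-S4 rises to a double bond and C8-C3 rises to a double bond. C2-C5 drops to a single bond and C3-C9 drops to a single bond. The reacting atoms S4, C5, C2, C9, C3 and C8 close a ring of six atoms at the transition state, and its shape is a chair.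

From these structures the forecaster reasoned that the isopropyl group on C5 should matter only mildly to the barrier. The forecaster judged the sulfur atom to be the main influence. It reasoned that a bond from sulfur to carbon would be long, weak and polarizable, so that the breaking bond should be easy to stretch. The barrier was therefore expected to lie below that of the corresponding oxygen compound. The forecaster thought that the thiocarbonyl group would offer only a poor gain in stability, so that the driving force should be small. The forecaster concluded that the transition state would be central, with both partial bonds stretched. For the new carbon-carbon bond it expected a length of the kind found in pericyclic chair rings. For the breaking bond to sulfur it expected a greater length, since the forecaster assumed that the bond would start out long and that sulfur would tolerate extension.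

The geometry comes before the energies. The new bond ends as C2-C9 at 1.55 Å at the product end of the path, and the optimised saddle point has C2-C9 at 2.16 Å at the transition state. On this distance, the forecast of 2.25 Å for C2-C9 was 0.09 Å too long, which counts as a hit. The bond to sulfur starts as S4-C8 at 1.86 Å at the reactant end of the path, and the calculation places S4-C8 at 2.36 Å at the transition state. The forecast of 2.45 Å for S4-C8 was 0.09 Å too long, which counts as a hit.

The next question is how high the saddle point lies. The convention for the energies is this: unless something else is named, an energy here is an electronic energy at ωB97M-V/def2-TZVP on geometries from B3LYP-D3(BJ)/def2-SVP in the gas phase, and a barrier is counted from the minimum at the reactant end of the path. For the whole step the calculation finds a reaction energy of -5.2 kcal/mol in electronic energy between the minima at the two ends of the path at ωB97M-V/def2-TZVP//B3LYP-D3(BJ)/def2-SVP in the gas phase. The choice of functional and basis set can be followed across five levels: the barrier in electronic energy above the minimum at the reactant end of the path in the gas phase, always with the saddle point and the minima on both sides as optimised at B3LYP-D3(BJ)/def2-SVP, comes to 18.0 kcal/mol at B3LYP-D3(BJ)/def2-SVP, 17.2 kcal/mol at B3LYP-D3(BJ)/6-31G(d), 20.4 kcal/mol at PBE0-D3(BJ)/def2-TZVP, 25.1 kcal/mol at ωB97X-D/def2-TZVP and 25.0 kcal/mol at ωB97M-V/def2-TZVP. As to the height of the climb, the blind forecast of 26.0 kcal/mol for the barrier in electronic energy above the minimum at the reactant end of the path at ωB97M-V/def2-TZVP//B3LYP-D3(BJ)/def2-SVP in the gas phase was 1.0 kcal/mol too high, which counts as a hit.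

What remains is how far the bonds have come at the saddle point. Here charges are IAO charges and bond orders are Wiberg bond orders in the IAO basis, at B3LYP-D3(BJ)/def2-SVP. The two partial bonds of the ring show a bond order of 0.41 for C2-C9 at the transition state and a bond order of 0.45 for S4-C8. The bonds that only change their order show a bond order of 1.37 for C5-S4, a bond order of 1.45 for C8-C3 and a bond order of 1.48 for C2-C5, and the sixth edge of the ring has a bond order of 1.46 for C3-C9. Expressed as progress, C2-C9 has covered 42% of the way to its product bond order, and S4-C8 has covered 52% of the way to its product bond order. Over both of them, the two forming and breaking bonds have made 47% of their change in bond order on average. The computed path adds that along the path the bonds change in one stage, with a synchronicity of 0.88 at the transition state. Regarding the place of the saddle point on the path, the blind forecast that the transition state would be central holds: the saddle point is central.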